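On the alkene `COC(=O)[C:6](OC(C)=O)=[CH2:9]`, C6 carries a methoxycarbonyl group and an acetoxy group, the latter bonded through its ester oxygen, while C9 at the other end of the double bond is a methylene end with two hydrogens. The carbonyl oxide `[CH2:4]=[O+:1][O-:3]` is a chain of three atoms: C4, a methylene carbon, is double-bonded to O1, which bears the formal positive charge, and O1 is bonded to the terminal O3, which bears the formal negative charge. The reaction as drawn is `[CH2:4]=[O+:1][O-:3].COC(=O)[C:6](OC(C)=O)=[CH2:9]>>COC(=O)[C@@:6]1(OC(C)=O)[CH2:4][O:1][O:3][CH2:9]1`. As drawn, from left to right, this step is a 1,3-dipolar cycloaddition of a carbonyl oxide to an alkene. The product `COC(=O)[C:6]1(OC(C)=O)[CH2:4][O:1][O:3][CH2:9]1` is a ring of five atoms, three carbons and two neighbouring oxygens, and it has no formal charges. Two bonds are new on the product side: C4-C6 joins the methylene carbon of the carbonyl oxide to the substituted alkene carbon, and O3-C9 joins the terminal oxygen to the methylene end of the alkene. What is gone are the two double bonds: C4-O1 drops to a single bond, and C6-C9 drops to a single bond. By reaction energy is meant the difference between the separate, relaxed molecules of the two sides; all energies are electronic energies in the gas phase; the geometries come from B3LYP-D3(BJ)/def2-SVP and stay the same at both levels. At B3LYP/def2-SVP this step's reaction energy is -60.6 kcal/mol; at B3LYP-D3(BJ)/def2-SVP it is -66.3 kcal/mol; the shift is -5.7 kcal/mol. Over 241 counted steps of this class, shifts run from -6.5 kcal/mol to -4.5 kcal/mol in eight cases of ten, with a median of -5.2 kcal/mol; this step, one of those counted, lies inside that span. With a further step of this class in hand, its reaction energy at B3LYP/def2-SVP less 5.2 kcal/mol stands for the one at B3LYP-D3(BJ)/def2-SVP, with a margin of 1.3 kcal/mol (how far the span above reaches from its median); such a margin covers the move from one level to the other and says nothing of the error left at the second. This step by the rule: -60.6 kcal/mol less 5.2 kcal/mol comes to -65.8 kcal/mol; the calculation at B3LYP-D3(BJ)/def2-SVP has -66.3 kcal/mol, a gap of 0.5 kcal/mol, inside the margin.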